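In `C[N:2]=[CH2:1].N[C:7](O)=[CH2:3]>>C[N:2]1[CH2:1][CH2:3][C:7]1(N)O`, the bonds to be made are C1-C3 and N2-C7, while C7-C3 and C1-N2 each drop to a single bond. The class of this step gathers steps that start from two molecules, drawn from a public data set and recomputed at one level, in each of which, as here, a carbon-carbon bond forms, a carbon-nitrogen bond forms, a carbon-carbon double bond becomes a single bond and a carbon-nitrogen double bond becomes a single bond. Of a structure only the changing bonds, and which of them have an atom in common, decide on membership; 10 non-hydrogen atoms is the largest member's size. The imine `C[N:2]=[CH2:1]` has a methylene end, C1, joined by a double bond to N2, and N2 also carries a methyl group. The alkene `N[C:7](O)=[CH2:3]` has two unlike ends: C3 is a methylene end, and C7 carries an amino group and a hydroxyl group, each attached to C7 through its heteroatom. Both molecules are uncharged as drawn, and neither contains a ring. Each of the two bonds that form joins one atom of the imine to one atom of the alkene. The methylene ends C1 and C3 are linked by the new C1-C3 bond, and N2 is linked by the new N2-C7 bond to the carbon that bears the amino and hydroxyl groups. New in the product `C[N:2]1[CH2:1][CH2:3][C:7]1(N)O` is a four-membered ring of one nitrogen and three carbons. N2 now bears three carbon substituents: the methyl group, C1 and C7. C7 is now a saturated carbon with four single bonds, to N2, C3, the amino group and the hydroxyl group, and C1 and C3 are now methylene groups. In this class two molecules meet at the saddle point; level, geometries and harmonic frequencies: B3LYP-D3(BJ)/def2-SVP; ideal gases, 298.15 K, 1 atm each; barriers count from the separated molecules. To reach a free energy of activation the electronic barrier is corrected for zero-point energy, for thermal enthalpy and, through minus the temperature times its change, for entropy. The electronic barrier of this step, 39.3 kcal/mol, becomes 52.8 kcal/mol in free energy: the correction amounts to +13.5 kcal/mol. The entropy term alone comes to +13.7 kcal/mol: at the saddle point two molecules move as one unit, and free motion has turned into vibration. 82 of this class's steps give a median correction of +13.4 kcal/mol; their middle four fifths span +12.1 kcal/mol to +14.4 kcal/mol; the step told here lies inside that range. An estimate for a further step of the class: its electronic barrier and 13.4 kcal/mol on top, give or take 1.3 kcal/mol; at least four counted steps in five bear that out. The rule's answer for this step is 52.7 kcal/mol, the calculated barrier 52.8 kcal/mol; they part by 0.1 kcal/mol: inside the margin.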